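`C1CC[CH:5]=[N+:2]([O-:8])C1.C/[CH:3]=[CH:1]\CC#N`

Take the ring of five atoms in which the bonds change: C5, N2, O8, C3 and C1. You find all five in this reaction: `C1CC[CH:5]=[N+:2]([O-:8])C1.C/[CH:3]=[CH:1]\CC#N>>C[C@@H:3]1[O:8][N:2]2CCCC[C@@H:5]2[C@@H:1]1CC#N`. The step drawn here, read from left to right, is a 1,3-dipolar cycloaddition of a nitrone to an alkene.

Start on the left. In `[O-:8][N+:2]1=[CH:5]CCCC1` you have a six-membered ring in which C5 is double-bonded to N2; N2 carries a positive charge, and O8, single-bonded to N2, carries a negative one. In `C/[CH:3]=[CH:1]\CC#N`, C1 and C3 share a double bond; C3 bears a methyl group, and C1 bears a methylene group that ends in the cyano group. The case we follow is the endo one, with the methyl group as the reference group.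

What has to change? Compare the two sides of the arrow and you can say it yourself. Two bonds form, C5-C1 and O8-C3. C1-C3 drops to a single bond. C5-N2 drops to a single bond as well. On the right, the five atoms make up a new ring, and that ring shares C5-N2 with the old six-membered ring. Some things stay open, and we take them one at a time as we walk the path.

Two conventions before we walk it: here the level is B3LYP-D3(BJ)/def2-SVP in the gas phase, energies are told in electronic energy and a barrier is measured from the complex of the two partners, save where something else is named. Bond orders are Wiberg bond orders in the IAO basis.

Walk from the reactant end, and keep your eye on the pairs C5 and C1, O8 and C3. 24% of the way along the stretch of the path in which the bonds change, the electronic energy at B3LYP-D3(BJ)/def2-SVP in the gas phase lies 10.2 kcal/mol above the complex of the two partners; C5-C1 measures 2.54 Å (bond order 0.12), O8-C3 measures 2.31 Å (0.14).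

Where does the transition state lie? The transition state comes at 54% of the stretch of the path in which the bonds change. And is that place early, central or late? Early or late is judged here by the bond orders: on average the two forming bonds have come 42% of their way at the transition state (early under 40%, late over 60%), which makes it central; the place on the way, in per cent of the stretch, is a second measure. How high does it stand? The calculation gives a barrier of 16.5 kcal/mol in electronic energy above the complex of the two partners at B3LYP-D3(BJ)/def2-SVP in the gas phase. Right beside it stands a barrier of 20.1 kcal/mol in electronic energy above the complex of the two partners at ωB97M-V/def2-TZVP//B3LYP-D3(BJ)/def2-SVP in the gas phase.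

Now the two new bonds. Do C5-C1 and O8-C3 change one after the other, or do they change together? Along the path C5-C1 and O8-C3 change together. Which of the two has come further at the transition state? At the transition state, O8-C3 and C5-C1 are about equally far along. The path runs in one stage.

Stay with C5-C1 and O8-C3 and look at their lengths and bond orders. 54% of the way along the stretch of the path in which the bonds change, the electronic energy at B3LYP-D3(BJ)/def2-SVP in the gas phase lies 16.5 kcal/mol above the complex of the two partners; C5-C1 measures 2.19 Å (bond order 0.40), O8-C3 measures 2.02 Å (0.40). From the point at 54% of that stretch the energy has 31.7 kcal/mol yet to fall to the minimum at the product end of the path. For the whole step, the calculation gives a reaction energy of -15.2 kcal/mol in electronic energy between the minima at the two ends of the path at B3LYP-D3(BJ)/def2-SVP in the gas phase.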